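`C/[N:7]=[CH:3]/[O:4][CH:6]=O`

N7-C6 has to form and O4-C6 has to break in this reaction: `C/[N:7]=[CH:3]/[O:4][CH:6]=O>>C[N:7]([CH:3]=[O:4])[CH:6]=O`. As drawn, from left to right, this step is a Mumm rearrangement. What do you have on the left? A methyl group sits on N7, a double bond joins N7 to C3, and C3 carries one hydrogen and O4. O4 in turn carries C6, the carbon of a formyl group, with one hydrogen and its own doubly bonded oxygen. And on the right? Here N7 carries three carbons: the methyl carbon, C3 and C6. Each of C3 and C6 is a formyl carbon, and you are looking at two formyl groups on one nitrogen. Which atom changes partner? C6 passes from O4 to N7. What becomes of the bonds at C3? C3-O4 rises to a double bond, and C3-N7 drops to a single bond.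

All energies are electronic energies in the gas phase; by reaction energy is meant the difference between the reactant and the product, each at its lowest located minimum; one set of geometries, optimised at B3LYP-D3(BJ)/def2-SVP, serves both levels. This step's reaction energy reads -23.0 kcal/mol at B3LYP-D3(BJ)/def2-SVP and -21.8 kcal/mol at B3LYP-D3(BJ)/def2-TZVP; the shift is +1.2 kcal/mol. Over 147 counted steps of this class, the same change of level shifts the reaction energy by +2.1 kcal/mol in the median, by +1.2 kcal/mol to +2.8 kcal/mol in eight of ten; among those counted, this step lies at the lower end of that span. For a further step of this class, add 2.1 kcal/mol to its reaction energy at B3LYP-D3(BJ)/def2-SVP to estimate the one at B3LYP-D3(BJ)/def2-TZVP, give or take 0.9 kcal/mol, as far as that span reaches from the median; that margin is on the change of level alone. Applied to this step, the rule turns -23.0 kcal/mol into -20.9 kcal/mol (plus 2.1 kcal/mol), against -21.8 kcal/mol at B3LYP-D3(BJ)/def2-TZVP, 0.9 kcal/mol away, inside the margin.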